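Which groups sit on the reacting atoms of `COC(=O)[c:6]1c(=O)o[cH:5][cH:3][cH:8]1.C/[CH:7]=[CH:4]/Cl>>COC(=O)[C@@:6]12C(=O)O[C@@H:5]([CH:3]=[CH:8]1)[C@H:4](Cl)[C@H:7]2C`? A methyl ester group stands on C6 of the six-membered ring, and the lactone carbonyl carbon is bonded to C6 as well. C5 carries one hydrogen and is bonded to the ring oxygen. C8 and C3, between these two atoms, each carry one hydrogen. In the alkene, C7 bears a methyl group and C4 a chlorine atom, and each of the two also bears one hydrogen.

The step drawn here, read from left to right, is a Diels-Alder reaction of a 2-pyrone with an alkene.

Which atoms of the ring take part? C6, C8, C3 and C5 form an unbroken chain of four carbons, with C6 and C5 at its ends. The carbonyl carbon and the ring oxygen link those two ends and complete the ring.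

Which bonds change? Two bonds form: C6-C7 joins the carbon with the ester group to the carbon with the methyl group, and C5-C4 joins the carbon with the ring oxygen to the carbon with the chlorine atom. C6-C8 and C3-C5 each drop to a single bond, C8-C3 rises to a double bond, and C7-C4 drops to a single bond.

What is new in the product? A six-membered carbocycle runs through C6, C7, C4, C5, C3 and C8, and the lactone unit bridges it between C6 and C5. C6 now bears four carbon atoms and no hydrogen.

Gas phase, electronic energies, barriers from the separated molecules; the geometries come from B3LYP-D3(BJ)/def2-SVP. This step's barrier is 17.1 kcal/mol at B3LYP-D3(BJ)/def2-SVP and 21.5 kcal/mol at ωB97M-V/def2-TZVP: it moves by +4.4 kcal/mol. Its class, 180 steps computed alike, has a median of +4.7 kcal/mol for that change, with eight of ten from +3.9 kcal/mol to +6.2 kcal/mol: this step lies inside that span. For a next step of this class computed alike, add the class's median to its barrier at B3LYP-D3(BJ)/def2-SVP and allow 1.5 kcal/mol either way for the barrier at ωB97M-V/def2-TZVP: of the steps counted, eight of ten or more bear that out. With nothing added this step's barrier at B3LYP-D3(BJ)/def2-SVP lies 4.4 kcal/mol from the one at ωB97M-V/def2-TZVP; the class's median brings it to 21.8 kcal/mol, which is 0.3 kcal/mol off: within the allowance. This step is itself among the 180 steps counted.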